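Let us put both reactions on the board, starting with what the drawings show. In each, the azide `C[Si](C)(C)[N:5]=[N+:3]=[N-:2]` adds across a carbon-carbon double bond. In the acetyl member the alkene is `[CH2:6]=[C:1](C)C(C)=O`, and in the methyl member it is `[CH2:6]=[C:1](C)C`. The end carbon C6 carries only hydrogens in both alkenes. The other alkene carbon, C1, carries a methyl group in both, and beside it sits the group we vary: an acetyl group in one member, a second methyl group in the other. We are changing a group directly on an atom that gains a bond. We write the new bonds on the board: N5-C6 forms at the silylated nitrogen, N2-C1 forms at the terminal nitrogen, and the reacting atoms make a ring of five atoms at the transition state.

From these structures the forecaster reasoned that a conjugated acetyl group would pull electron density out of the double bond and lower the alkene's empty orbital. It reasoned that azides should react through their electron-rich end with such an alkene. The forecaster expected a more favourable frontier-orbital match for the acetyl member and a weaker closed-shell repulsion. The forecaster judged the methyl member to have mediocre frontier interactions and no conjugative activation. The forecaster concluded that the acetyl member would have the lower barrier, and it guessed a definite size for the gap.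

Energies are given in electronic energy at ωB97M-V/def2-TZVP//B3LYP-D3(BJ)/def2-SVP in the gas phase, unless something else is named, and a barrier is counted from the separated molecules. The blind forecast that the acetyl member would have the lower barrier holds: the barrier in electronic energy above the separated molecules at ωB97M-V/def2-TZVP//B3LYP-D3(BJ)/def2-SVP in the gas phase for the methyl member, 24.8 kcal/mol, is higher than that for the acetyl member, 19.0 kcal/mol. On the size of the gap, the blind forecast of 3.0 kcal/mol for the gap by which the acetyl member would lie below the other, both barriers taken in electronic energy above the separated molecules at ωB97M-V/def2-TZVP//B3LYP-D3(BJ)/def2-SVP in the gas phase, came out 2.8 kcal/mol too small. Member against member, in the calculation, the barrier in electronic energy above the separated molecules at ωB97M-V/def2-TZVP//B3LYP-D3(BJ)/def2-SVP in the gas phase of the acetyl member lies 5.8 kcal/mol below that of the methyl member. Beside that we write a second pair of barriers: the barrier in electronic energy above the separated molecules at B3LYP-D3(BJ)/def2-SVP in the gas phase for the methyl member, 18.9 kcal/mol, is higher than that for the acetyl member, 12.9 kcal/mol.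

Now we draw each transition state. The acetyl group stands on C1, and the bond at that carbon is N2-C1. We take that bond now, where N2-C1 at the transition state of the acetyl member, 2.23 Å, is longer than that bond at the transition state of the methyl member, 2.13 Å. We move on to C6, the end carbon of the alkene, where N5-C6 at the transition state of the acetyl member, 2.00 Å, is shorter than that bond at the transition state of the methyl member, 2.12 Å. Within the acetyl member, N5-C6 at the transition state of the acetyl member, 2.00 Å, is shorter than N2-C1, 2.23 Å, and within the methyl member, N5-C6 at the transition state of the methyl member, 2.12 Å, and N2-C1, 2.13 Å, are about the same.

How far has each bond come? By bond order is meant the Wiberg bond order in the IAO basis, at B3LYP-D3(BJ)/def2-SVP. Taking N5-C6 again, the share of its change in bond order that N5-C6 has made at the transition state of the methyl member, 37%, is smaller than that at the transition state of the acetyl member, 46%. At N2-C1, N2-C1 has made 38% of its change in bond order at the transition state of the methyl member, and N2-C1 has made 33% of its change in bond order at the transition state of the acetyl member. As for the position along the path, the transition state is early in both members.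

Then we look at the product side. The reaction energy in electronic energy between the separate, relaxed molecules of the two sides at ωB97M-V/def2-TZVP//B3LYP-D3(BJ)/def2-SVP in the gas phase for the methyl member, -24.2 kcal/mol, is lower than that for the acetyl member, -23.0 kcal/mol.

Does the N5-C6 distance at the transition state go along with the barrier?

In this pair the lower barrier in electronic energy above the separated molecules at ωB97M-V/def2-TZVP//B3LYP-D3(BJ)/def2-SVP in the gas phase goes with the shorter N5-C6 distance at the transition state.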